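Start with the drawing, here the pentafluorophenyl member: `C[N+:5](C)(C)[N-:1][C:2](=[O:8])[c:7]1c(F)c(F)c(F)c(F)c1F`. N1 carries the negative formal charge and has two neighbours: N5, a positively charged nitrogen bearing three methyl groups, and C2, the carbonyl carbon with O8 on it. C2 also holds the aryl ring through its ipso carbon C7.

The whole step as drawn: `C[N+:5](C)(C)[N-:1][C:2](=[O:8])[c:7]1c(F)c(F)c(F)c(F)c1F>>C[N:5](C)C.Fc1c(F)c(F)[c:7]([N:1]=[C:2]=[O:8])c(F)c1F`. C7-N1 forms, C7-C2 breaks and N1-N5 breaks. C2-N1 rises to a double bond. The ring moves from carbon to nitrogen, trimethylamine leaves, and an isocyanate remains with the aryl ring on N1.

All five members share this frame, and the one place that varies is the group on C2. Grouped by where the substituents sit relative to C7: one substituent meta in the 3-chlorophenyl member `C[N+:5](C)(C)[N-:1][C:2](=[O:8])[c:7]1cccc(Cl)c1` and the 3-(trifluoromethyl)phenyl member `C[N+:5](C)(C)[N-:1][C:2](=[O:8])[c:7]1cccc(C(F)(F)F)c1`; one substituent para in the 4-nitrophenyl member `C[N+:5](C)(C)[N-:1][C:2](=[O:8])[c:7]1ccc([N+](=O)[O-])cc1`; one substituent ortho, right next to C7, in the 2-chlorophenyl member `C[N+](C)(C)[N-]C(=O)c1ccccc1Cl`. The pentafluorophenyl member has fluorine on every free ring position, ortho, meta and para alike.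

The forecaster reasoned that C7 would act as a nucleophile toward an electron-poor N1. It reasoned that the barrier would depend chiefly on how much electron density the ring could supply at C7. Electron-withdrawing substituents should therefore raise the barrier, and the forecaster expected the barrier to go up with how strongly they drain the ipso position. The forecaster judged a meta chlorine the weaker inductive sink and the meta trifluoromethyl group the stronger one, and it expected the 3-(trifluoromethyl)phenyl member to sit above the 3-chlorophenyl member. The para nitro group should pull directly on C7, and the forecaster expected the 4-nitrophenyl member at the top. The five fluorines should drain the ring heavily, but the forecaster thought that the ortho and para fluorines would give some density back, and it expected the pentafluorophenyl member just below the 4-nitrophenyl member. The forecaster expected the ortho chlorine to twist the ring out of conjugation with the carbonyl in the reactant. That twist should cost less stabilization on the way to the bridged transition state, and the forecaster expected the 2-chlorophenyl member to have the lowest barrier of the set.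

Before any barrier, a note on conventions: energies are given in electronic energy at ωB97M-V/def2-TZVP//B3LYP-D3(BJ)/def2-SVP in the gas phase, unless something else is named, and a barrier is counted from the minimum at the reactant end of the path.

The blind forecast that the barriers would rise in the order the 2-chlorophenyl member, the 3-chlorophenyl member, the 3-(trifluoromethyl)phenyl member, the pentafluorophenyl member and the 4-nitrophenyl member does not hold: in rising order of the barrier in electronic energy above the minimum at the reactant end of the path at ωB97M-V/def2-TZVP//B3LYP-D3(BJ)/def2-SVP in the gas phase: the 2-chlorophenyl member, 34.9 kcal/mol; the pentafluorophenyl member, 37.9 kcal/mol; the 3-chlorophenyl member, 39.8 kcal/mol, and the 3-(trifluoromethyl)phenyl member, 40.1 kcal/mol, about the same; the 4-nitrophenyl member, 41.2 kcal/mol. That leaves a range of 6.3 kcal/mol between the lowest and the highest value of the barrier in electronic energy above the minimum at the reactant end of the path at ωB97M-V/def2-TZVP//B3LYP-D3(BJ)/def2-SVP in the gas phase in the series.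

Next quantity to hold against those barriers: the reaction energy. In rising order of the reaction energy in electronic energy between the minima at the two ends of the path at ωB97M-V/def2-TZVP//B3LYP-D3(BJ)/def2-SVP in the gas phase: the 2-chlorophenyl member, -27.8 kcal/mol; the 3-chlorophenyl member, -22.0 kcal/mol, and the 3-(trifluoromethyl)phenyl member, -21.9 kcal/mol, and the pentafluorophenyl member, -21.6 kcal/mol, and the 4-nitrophenyl member, -21.2 kcal/mol, about the same.

Next comes the transition state itself, with one convention: by bond order is meant the Wiberg bond order in the IAO basis, by charge the IAO charge, at B3LYP-D3(BJ)/def2-SVP. The transition state is central in all five members. The three forming and breaking bonds have made 48% of their change in bond order on average at the transition state of the 2-chlorophenyl member, and the three forming and breaking bonds have made 49% of their change in bond order on average at the transition state of the pentafluorophenyl member. For how evenly the bonds change, the calculation has a synchronicity of 0.75 at the transition state of the 2-chlorophenyl member and a synchronicity of 0.77 at the transition state of the pentafluorophenyl member.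

Two members in closer view. At the transition state of the 4-nitrophenyl member, C7-C2 and C7-N1 are about equally far along, and N1-N5 is further along than C7-N1 at the transition state of the 4-nitrophenyl member. At the transition state of the 2-chlorophenyl member, C7-N1 is less advanced than N1-N5, and at the transition state of the 2-chlorophenyl member, C7-C2 is less advanced than N1-N5.

The charges come next. The nitrogen taking the ring carries -0.32 e on N1 at the transition state of the pentafluorophenyl member and -0.32 e on N1 at the transition state of the 2-chlorophenyl member. The carbonyl carbon holds 0.44 e on C2 at the transition state of the pentafluorophenyl member and 0.42 e on C2 at the transition state of the 2-chlorophenyl member. For the ring carbon that moves, the computed values come to -0.05 e on C7 at the transition state of the pentafluorophenyl member and 0.02 e on C7 at the transition state of the 2-chlorophenyl member. The remaining members carry 0.04 e on C7 at the transition state of the 3-(trifluoromethyl)phenyl member, 0.04 e on C7 at the transition state of the 3-chlorophenyl member and 0.05 e on C7 at the transition state of the 4-nitrophenyl member.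

Does the charge on C7 go along with the barrier here?

Among the five members, in four of the five pairs that differ in both, the lower barrier in electronic energy above the minimum at the reactant end of the path at ωB97M-V/def2-TZVP//B3LYP-D3(BJ)/def2-SVP in the gas phase goes with the more negative charge on C7 at the transition state, in the other one with the more positive; in four further pairs the barrier differs though that charge does not.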